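How high is the barrier of the step `[CH:7]#[N+:1][NH-:2].COC(OC)[C:3](C)=[CH2:5]>>COC(OC)[C@@:3]1(C)[CH:7]=[N:1][NH:2][CH2:5]1`, how long are C7-C3 and N2-C5 at the transition state, and where on the path does that transition state lie?

The forecaster thought that the unsubstituted dipole built from C7, N1 and N2 should be small and highly reactive. As drawn, from left to right, this step is a 1,3-dipolar cycloaddition of a nitrile imine to an alkene. Partner A is `[CH:7]#[N+:1][NH-:2]`, which bears N1, N2 and C7, and partner B is `[CH2:5]=[C:3](C)C(OC)OC`, which bears C3 and C5. In the drawn reactant N1 carries a formal positive charge and N2 a formal negative one. In the drawn product the new bonds C7-C3 and N2-C5 close a ring of five atoms, C7-N1 drops to a double bond, and C3-C5 drops to a single bond. C3 carries a methyl group and a dimethyl acetal group, while C5 is a methylene end.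

The forecaster reasoned that C7 would normally go to the open terminal carbon C5. The forecaster judged that C7-C3 should be the less comfortable contact, since C3 would become a quaternary centre. The two groups on C3 should get in the way of the approach and should raise the cost of pyramidalising C3. The forecaster argued that the acetal oxygens should give C3 only a mild inductive pull. The forecaster therefore expected a barrier clearly above what the parent dipole would need with a simple terminal alkene.

The forecaster reasoned that C7-C3 should lag and that N2-C5 should be the more developed bond. Both distances should still be long. The forecaster reasoned that a strongly exothermic step should place its transition state toward the reactant side. The forecaster concluded that one bond clearly ahead and neither far advanced should mean a central transition state.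

The calculation takes over from here. Unless something else is named, an energy here is an electronic energy at ωB97M-V/def2-TZVP on geometries from B3LYP-D3(BJ)/def2-SVP in the gas phase and a barrier is counted from the separated molecules. The barrier comes next. With the saddle point and the minima on both sides kept as optimised at B3LYP-D3(BJ)/def2-SVP, the barrier in electronic energy above the separated molecules in the gas phase comes to 6.1 kcal/mol at B3LYP-D3(BJ)/def2-SVP, 8.9 kcal/mol at B3LYP-D3(BJ)/def2-TZVP, 8.0 kcal/mol at PBE0-D3(BJ)/def2-TZVP, 8.6 kcal/mol at ωB97X-D/def2-SVP and 9.4 kcal/mol at ωB97M-V/def2-TZVP. The blind forecast of 16.0 kcal/mol for the barrier in electronic energy above the separated molecules at ωB97M-V/def2-TZVP//B3LYP-D3(BJ)/def2-SVP in the gas phase came out 6.6 kcal/mol too high.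

The climb can be split into what the partners pay and what they recover. The 12.0 kcal/mol of electronic energy to distort partner A, the 6.1 kcal/mol of electronic energy to distort partner B and the electronic interaction energy of -12.0 kcal/mol between them add up to the barrier of 6.1 kcal/mol in electronic energy above the separated molecules at B3LYP-D3(BJ)/def2-SVP in the gas phase. The frontier orbitals of the two partners offer a further look at the pair. The gap from the HOMO of partner B to the LUMO of partner A at B3LYP-D3(BJ)/def2-SVP, 6.2 eV, is smaller than the gap from the HOMO of partner A to the LUMO of partner B at B3LYP-D3(BJ)/def2-SVP, 6.7 eV.

Geometry is the next question. In the product ring, the calculation has C7-C3 measuring 1.53 Å at the product end of the path and N2-C5 measuring 1.47 Å. At the saddle point the optimised structure shows C7-C3 measuring 2.30 Å at the transition state. The forecast of 2.38 Å for C7-C3 came out 0.08 Å too long, which counts as a hit. At the nitrogen end, the same structure has N2-C5 measuring 2.41 Å. The forecast of 2.20 Å for N2-C5 came out 0.21 Å too short. By these lengths, the guess that N2-C5 would be the more developed bond does not hold.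

That leaves the position of the transition state on the path. By bond order is meant the Wiberg bond order in the IAO basis, by charge the IAO charge, at B3LYP-D3(BJ)/def2-SVP. The saddle point carries C7-C3 with a bond order of 0.25 at the transition state and N2-C5 with a bond order of 0.24. Between the two molecules, partner A has given up 0.03 e of charge at the transition state, and partner B has taken up 0.03 e of charge at the transition state. C7-C3 has made 26% of its change in bond order at the transition state, and N2-C5 has made 24% of its change in bond order. On average the two forming bonds stand at 25% of their change in bond order. The blind forecast that the transition state would be central does not hold: the transition state is early.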